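Student: Here is a step: `C[S@@:1]([CH2:6][CH3:7])=[N:2]C(=O)OC1CCC1>>[CH2:7]=[CH2:6].C[S:1][NH:2]C(=O)OC1CCC1`. What stands on each side, which bonds change, and what do I carry over to a further step of its kind?

Tutor: Look at the reacting atoms as drawn. S1 carries a methyl group and an ethyl group and has a double bond to N2, and the drawing fixes its configuration. C6 is the methylene carbon of that ethyl group, bonded to S1. C7 is its methyl end, with H7 among three hydrogens. N2 carries a carbonyl group, and the carbonyl carbon is bonded to an oxygen that bears a cyclobutyl group. As drawn, from left to right, this step is a syn elimination of a sulfilimine over five centres, the nitrogen taking the beta hydrogen, giving an alkene and a sulfenamide.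

The left side is one molecule, the sulfilimine `[CH3:7][CH2:6][S@:1](C)=[N:2]C(=O)OC1CCC1`. The right side is two molecules: the alkene `[CH2:7]=[CH2:6]`, made up of C6 and C7 with two hydrogens on each, and the sulfenamide `C[S:1][NH:2]C(=O)OC1CCC1`. In the sulfenamide, S1 has two neighbours, the methyl carbon and N2, and N2 has three: S1, the former H7 and the carbonyl carbon. One bond is new on the product side, H7-N2. Two are gone, H7-C7 and C6-S1. C7-C6 rises to a double bond. The sulfur-nitrogen link is drawn double on the left and single on the right.

A reaction energy is the difference between the separate, relaxed molecules of the two sides; electronic energies in the gas phase are used throughout; the geometries come from B3LYP-D3(BJ)/def2-SVP and stay the same at both levels. From M06-2X/def2-TZVP to ωB97M-V/def2-TZVP this step's reaction energy goes from 2.7 kcal/mol to 3.1 kcal/mol; that is a shift of +0.4 kcal/mol. In this class, with 95 steps counted, the shift has its median at +1.0 kcal/mol; +0.6 kcal/mol to +1.4 kcal/mol holds eight of ten; this step, one of those counted, lies under that span. As to a further step of the class, the estimate of the reaction energy at ωB97M-V/def2-TZVP is the value at M06-2X/def2-TZVP plus 1.0 kcal/mol, give or take 0.4 kcal/mol, as far as that span reaches from the median; that margin is on the change of level alone. On this step: 2.7 kcal/mol plus 1.0 kcal/mol gives 3.7 kcal/mol; the calculation at ωB97M-V/def2-TZVP has 3.1 kcal/mol, 0.6 kcal/mol away, outside the margin; if the 1.0 kcal/mol is left out, the gap comes to 0.4 kcal/mol, which is less: this step fares better without the rule.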